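The question: for the step `O=[C:7](C[C:8](O)=[O:6])[CH2:3][NH2:5]>>O=[C:7]1C[C:8]1(O)[OH:6].[NH:5]=[CH2:3]`, what is the barrier, where does it stand among steps of its kind, and what does that say for a next step of the kind? As drawn, C3 is a methylene carbon bearing the amino nitrogen N5, C7 is a ketone carbon, and C8 is the carboxylic acid carbon, bearing a hydroxyl group and the carbonyl oxygen O6. In this step, as in every member of its class, a carbon-carbon bond forms, a hydrogen-oxygen bond forms, a carbon-carbon bond breaks, a hydrogen-nitrogen bond breaks, a carbon-nitrogen single bond becomes a double bond and a carbon-oxygen double bond becomes a single bond; the members are steps that start from one molecule, all from a public data set and recomputed here. Membership goes by the changing bonds and by which of them share an atom, not by what else the molecule bears; the largest member has 10 non-hydrogen atoms.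

The reactant is an amino keto acid whose chain runs from N5 through C3 and C7 and on through an unlabelled methylene carbon to C8. H5 is one of the two hydrogens on N5. C3-C7 breaks, and C8-C7 forms between the ketone carbon and the acid carbon. N5-H5 breaks and O6-H5 forms, so H5 passes from the nitrogen to the carbonyl oxygen of the acid. C3-N5 rises to a double bond and C8-O6 drops to a single bond. At the saddle point the reacting atoms form a ring of six atoms: C3, N5, H5, O6, C8 and C7. One product is a cyclopropanone, with a new ring of three carbons, and C8 in it now bears two hydroxyl groups. The other is methanimine, split off as a molecule of its own.

Barriers from the minimum at the reactant end of the path, in electronic energy, in the gas phase, on geometries optimised at B3LYP-D3(BJ)/def2-SVP. 92.3 kcal/mol at B3LYP-D3(BJ)/def2-SVP, 97.8 kcal/mol at ωB97M-V/def2-TZVP: this step's barrier moves by +5.5 kcal/mol between the two. Over 60 steps of the class, computed alike, that change has a median of +4.8 kcal/mol; its middle eight tenths run from +2.3 kcal/mol to +8.0 kcal/mol: this step lies inside that span. What carries over to a next step computed alike is the barrier at B3LYP-D3(BJ)/def2-SVP plus the class's median, with an allowance of 3.2 kcal/mol, as an estimate of the barrier at ωB97M-V/def2-TZVP: it held in eight of ten or more of these steps. Taken as it is, this step's barrier at B3LYP-D3(BJ)/def2-SVP misses the one at ωB97M-V/def2-TZVP by 5.5 kcal/mol; the class's median added gives a sum of 97.1 kcal/mol, 0.7 kcal/mol away: within the allowance. The 60 steps counted include this step.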